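Look first at what sits on the reacting atoms. In `[CH2:9]=[N+:1]=[N-:3]` the methylene end C9 is joined to N1, and N1 to the terminal nitrogen N3. In `CC[C:8](C(=O)OC)=[CH2:4]` the alkene carbon C8 bears both an ethyl group and a methyl ester group, while C4 is a bare methylene end. Which bonds must appear? C9-C8 forms and N3-C4 forms, and the product `CC[C@:8]1(C(=O)OC)[CH2:9][N:1]=[N:3][CH2:4]1` is a ring of five atoms in which C8 is bonded to four carbons. At the transition state the reacting atoms likewise form a ring of five atoms, with the ester carbonyl group s-cis to the reacting C8-C4 double bond.

What would you expect before seeing any energy? The forecaster reasoned that the ester group draws electron density from the alkene and that the pairing with the dipole should therefore be favourable. It reasoned further that C9 would ordinarily bond to the unsubstituted C4. The forecaster thought that joining C9 to the substituted C8 should cost extra energy, and it expected the tight quarters around that carbon to add to the climb. For the reaction energy, the forecaster argued that trading two pi bonds for two sigma bonds should release a good deal of energy. It expected the quaternary carbon and the new ring to take some of that back.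

Now you need a convention: energies are given in electronic energy at ωB97M-V/def2-TZVP//B3LYP-D3(BJ)/def2-SVP in the gas phase, unless something else is named, and a barrier is counted from the separated molecules. For this saddle point the calculation finds a barrier of 14.2 kcal/mol in electronic energy above the separated molecules at ωB97M-V/def2-TZVP//B3LYP-D3(BJ)/def2-SVP in the gas phase. On the height of the climb, the blind forecast of 17.0 kcal/mol for the barrier in electronic energy above the separated molecules at ωB97M-V/def2-TZVP//B3LYP-D3(BJ)/def2-SVP in the gas phase was 2.8 kcal/mol too high. Across the whole step it finds a -37.0 kcal/mol reaction energy in electronic energy between the separate, relaxed molecules of the two sides at ωB97M-V/def2-TZVP//B3LYP-D3(BJ)/def2-SVP in the gas phase. The blind forecast of -33.0 kcal/mol for the reaction energy in electronic energy between the separate, relaxed molecules of the two sides at ωB97M-V/def2-TZVP//B3LYP-D3(BJ)/def2-SVP in the gas phase was 4.0 kcal/mol too high.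

From where else can you count? The two partners form a complex on their way in, and from there the same saddle point shows a barrier of 18.0 kcal/mol in electronic energy above the complex of the two partners at ωB97M-V/def2-TZVP//B3LYP-D3(BJ)/def2-SVP in the gas phase. At the level of the geometries, counted from the complex of the two partners the barrier in electronic energy at B3LYP-D3(BJ)/def2-SVP in the gas phase is 5.7 kcal/mol higher than counted from the separated molecules. One caution: in a basis of this size each partner borrows the other's basis functions once the two are close, which lowers the complex and the transition state by a few kcal/mol against the separated molecules (basis-set superposition).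

What do other levels make of the same geometries? Side by side, with the saddle point and the minima on both sides kept as optimised at B3LYP-D3(BJ)/def2-SVP, the barrier in electronic energy above the separated molecules in the gas phase comes to 10.8 kcal/mol at B3LYP-D3(BJ)/def2-SVP, 13.4 kcal/mol at B3LYP-D3(BJ)/def2-TZVP, 11.5 kcal/mol at M06-2X/6-31G(d), 15.5 kcal/mol at M06-2X/def2-TZVP and 14.2 kcal/mol at ωB97M-V/def2-TZVP. Against the geometry's own level, going from B3LYP-D3(BJ)/def2-SVP to B3LYP-D3(BJ)/def2-TZVP//B3LYP-D3(BJ)/def2-SVP, in electronic energy in the gas phase, raises the barrier, counted from the separated molecules, by 2.6 kcal/mol. With another functional, going from B3LYP-D3(BJ)/def2-SVP to M06-2X/6-31G(d)//B3LYP-D3(BJ)/def2-SVP, in electronic energy in the gas phase, moves the barrier, counted from the separated molecules, by 0.8 kcal/mol, which counts as about the same, whereas going from B3LYP-D3(BJ)/def2-SVP to M06-2X/def2-TZVP//B3LYP-D3(BJ)/def2-SVP, in electronic energy in the gas phase, raises the barrier, counted from the separated molecules, by 4.8 kcal/mol.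

And a surrounding medium? For acetonitrile, going from the gas phase to a conductor-like polarizable continuum model of acetonitrile at B3LYP-D3(BJ)/def2-SVP, in electronic energy, moves the barrier, counted from the separated molecules, by 0.1 kcal/mol, which counts as about the same, while going from the gas phase to the SMD (solvation model based on density) continuum model of acetonitrile at B3LYP-D3(BJ)/def2-SVP, in electronic energy, lowers the barrier, counted from the separated molecules, by 1.1 kcal/mol. For toluene, going from the gas phase to a conductor-like polarizable continuum model of toluene at B3LYP-D3(BJ)/def2-SVP, in electronic energy, moves the barrier, counted from the separated molecules, by 0.0 kcal/mol, which counts as about the same, and going from the gas phase to the SMD (solvation model based on density) continuum model of toluene at B3LYP-D3(BJ)/def2-SVP, in electronic energy, moves the barrier, counted from the separated molecules, by 0.7 kcal/mol, which counts as about the same.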